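How high is the barrier of `CCC/[C:8](C)=[S+:3]/[O-:7].FC(F)[C:2]#[CH:9]>>CCC[C@@:8]1(C)[S:3][O:7][C:2](C(F)F)=[CH:9]1`, and how far does that number differ from one level of theory to the next?

Start with the bonds. C8-C9 and O7-C2 are the two new bonds, and both form in this step. C8-S3 drops to a single bond, and C9-C2 goes from a triple to a double bond. As drawn, from left to right, this step is a 1,3-dipolar cycloaddition of a sulfine (a thiocarbonyl oxide) to an alkyne. C8 carries the methyl and propyl groups, C2 carries the difluoromethyl group, and C9 carries its hydrogen. In the drawn product, C8, S3, O7, C2 and C9 make up a five-membered ring.

At the saddle point the reacting atoms form a ring of five atoms. That saddle point and the minima on both sides were optimised at B3LYP-D3(BJ)/def2-SVP in the gas phase, and every other level here is a single point on those structures. Two questions are open. How high is the saddle point at the geometry's own level? And what number does each other level give for the barrier and for the reaction energy?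

Barriers are counted from the separated molecules; unless something else is named they are given in electronic energy, in the gas phase, at B3LYP-D3(BJ)/def2-SVP. The calculation gives the step a barrier of 12.2 kcal/mol in electronic energy above the separated molecules at B3LYP-D3(BJ)/def2-SVP in the gas phase. For the whole step it finds a reaction energy of -63.3 kcal/mol in electronic energy between the separate, relaxed molecules of the two sides at B3LYP-D3(BJ)/def2-SVP in the gas phase.

What does the basis set alone do to these numbers? Two levels keep the functional of the geometry's level and differ from it in basis set. The step now has a barrier of 11.8 kcal/mol in electronic energy above the separated molecules at B3LYP-D3(BJ)/6-31G(d)//B3LYP-D3(BJ)/def2-SVP in the gas phase. The same single point yields a reaction energy of -61.7 kcal/mol in electronic energy between the separate, relaxed molecules of the two sides at B3LYP-D3(BJ)/6-31G(d)//B3LYP-D3(BJ)/def2-SVP in the gas phase. Set against B3LYP-D3(BJ)/def2-SVP, B3LYP-D3(BJ)/6-31G(d)//B3LYP-D3(BJ)/def2-SVP moves the barrier, counted from the separated molecules, by 0.4 kcal/mol, which counts as about the same, both in electronic energy in the gas phase.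

The second of these levels brings a barrier of 20.1 kcal/mol in electronic energy above the separated molecules at B3LYP-D3(BJ)/def2-TZVP//B3LYP-D3(BJ)/def2-SVP in the gas phase. Its value for the whole step is a reaction energy of -44.4 kcal/mol in electronic energy between the separate, relaxed molecules of the two sides at B3LYP-D3(BJ)/def2-TZVP//B3LYP-D3(BJ)/def2-SVP in the gas phase. Set against B3LYP-D3(BJ)/def2-SVP, B3LYP-D3(BJ)/def2-TZVP//B3LYP-D3(BJ)/def2-SVP raises the barrier, counted from the separated molecules, by 7.9 kcal/mol, both in electronic energy in the gas phase.

And with another functional? Three levels remain, each with a functional of its own. One of them also has a basis set of its own, and this single point gives a barrier of 16.7 kcal/mol in electronic energy above the separated molecules at M06-2X/6-311+G(d,p)//B3LYP-D3(BJ)/def2-SVP in the gas phase. For the whole step it comes to a reaction energy of -60.9 kcal/mol in electronic energy between the separate, relaxed molecules of the two sides at M06-2X/6-311+G(d,p)//B3LYP-D3(BJ)/def2-SVP in the gas phase. Set against B3LYP-D3(BJ)/def2-SVP, M06-2X/6-311+G(d,p)//B3LYP-D3(BJ)/def2-SVP raises the barrier, counted from the separated molecules, by 4.6 kcal/mol, both in electronic energy in the gas phase.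

The next level keeps the basis set of the geometry's level. Here the step has a barrier of 17.1 kcal/mol in electronic energy above the separated molecules at ωB97X-D/def2-SVP//B3LYP-D3(BJ)/def2-SVP in the gas phase. The two sides of the reaction are separated by a reaction energy of -67.8 kcal/mol in electronic energy between the separate, relaxed molecules of the two sides at ωB97X-D/def2-SVP//B3LYP-D3(BJ)/def2-SVP in the gas phase. Set against B3LYP-D3(BJ)/def2-SVP, ωB97X-D/def2-SVP//B3LYP-D3(BJ)/def2-SVP raises the barrier, counted from the separated molecules, by 4.9 kcal/mol, both in electronic energy in the gas phase.

One level remains. It yields a barrier of 21.5 kcal/mol in electronic energy above the separated molecules at ωB97M-V/def2-TZVP//B3LYP-D3(BJ)/def2-SVP in the gas phase. For the whole step this single point has a reaction energy of -51.8 kcal/mol in electronic energy between the separate, relaxed molecules of the two sides at ωB97M-V/def2-TZVP//B3LYP-D3(BJ)/def2-SVP in the gas phase. Set against B3LYP-D3(BJ)/def2-SVP, ωB97M-V/def2-TZVP//B3LYP-D3(BJ)/def2-SVP raises the barrier, counted from the separated molecules, by 9.4 kcal/mol, both in electronic energy in the gas phase.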